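Notes to self on the ring opening of `Oc1nc[nH]n1`, starting at the reactant end with every bond still as drawn. With labels the reactant is `[n:3]1[c:1]([OH:6])[n:7][nH:4][cH:9]1`. It is a five-membered ring made of C1, N3, C9, N4 and N7. C1 carries the hydroxyl oxygen O6, N4 carries a hydrogen, and C9 carries a hydrogen. N7 sits between C1 and N4.

The product is `[N:3](=[C:1]=[N:7][OH:6])[CH:9]=[NH:4]`, an open chain. Reading the two drawings against each other gives three changes. N7-N4 breaks, and that opens the ring. O6-C1 breaks, and O6-N7 forms, so the hydroxyl group moves from the carbon to the neighbouring nitrogen. In the product C1 is doubly bonded to both N3 and N7, and N4 ends up as an imine nitrogen on C9.

Questions to carry along the path. Does the ring open and the hydroxyl group shift in one go, or does one event come clearly ahead of the other? Where on the path does the transition state lie? How high is the climb?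

Two conventions need fixing here. On energies: unless something else is named, an energy here is an electronic energy at B3LYP-D3(BJ)/def2-SVP in the gas phase, and a barrier is counted from the minimum at the reactant end of the path. On bonding: bond orders are Wiberg bond orders in the IAO basis.

The thing to look at in the middle of the path is where O6 stands between its old partner and its new one, and what remains of the ring bond. The calculation gives a point there: 50% into the stretch of the path in which the bonds change, the electronic energy at B3LYP-D3(BJ)/def2-SVP in the gas phase stands at 100.7 kcal/mol above the minimum at the reactant end of the path; O6-N7 is 1.82 Å long (bond order 0.56), O6-C1 is 1.45 Å long (0.78), N7-N4 is 2.85 Å long (0.13).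

That raises the sequence question for the ring bond and the arriving oxygen. According to the calculation, along the path O6-N7 lags behind N7-N4. For the ring bond against the old carbon-oxygen bond, along the path N7-N4 changes before O6-C1.

Next, the location of the top. The calculation finds that the transition state comes at 60% of the stretch of the path in which the bonds change. As for its character, judged by how far the bond changes have come, the transition state is late.

Now the height. The calculation gives a barrier of 101.4 kcal/mol in electronic energy above the minimum at the reactant end of the path at B3LYP-D3(BJ)/def2-SVP in the gas phase. A single-point check on the same geometry gives a barrier of 99.5 kcal/mol in electronic energy above the minimum at the reactant end of the path at ωB97M-V/def2-TZVP//B3LYP-D3(BJ)/def2-SVP in the gas phase.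

What is left to check is the product end: whether O6 has let go of C1, how close it sits to N7, and where the energy stands. The calculation gives a point close to that end: 98% into the stretch of the path in which the bonds change, the electronic energy at B3LYP-D3(BJ)/def2-SVP in the gas phase stands at 90.4 kcal/mol above the minimum at the reactant end of the path; O6-N7 is 1.50 Å long (bond order 0.90), O6-C1 is 2.01 Å long (0.13), N7-N4 is 3.59 Å long (0.05).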